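On seeing `C[CH-:7][NH+:6]=[CH2:9].C/[CH:1]=[CH:5]\N>>C[CH:1]1[CH2:9][NH:6][CH:7](C)[CH:5]1N`, the forecaster thought of a dipole closing onto a carbon-carbon double bond. Partner A is `[CH2:9]=[NH+:6][CH-:7]C`, which bears N6, C7 and C9, and partner B is `C/[CH:1]=[CH:5]\N`, which bears C1 and C5. As drawn, C7 of partner A carries the formal negative charge, while N6 carries the formal positive charge and a double bond to C9. C7 also bears a methyl group, and C9 is an unsubstituted methylene end. The double bond of partner B joins C1, which bears a methyl group, to C5, which bears the amino group. Two bonds form, C5-C7 and C1-C9, so a five-membered ring closes that holds C1, C5, C7, N6 and C9.

The forecaster judged partner A to be a strongly nucleophilic dipole that should react readily even with plain alkenes. Partner B was thought to be electron-rich itself, so the usual pairing of nucleophile and electrophile should be weakened. The barrier above the complex would then be somewhat higher than for an activated partner. The forecaster reasoned that the amino group would make C5 the more electron-poor alkene carbon. It reasoned too that the methyl group on C7 would raise the electron density at that end. The forecaster concluded that C5-C7 should be the more advanced bond and that C1-C9 should trail it. The forecaster argued that a strongly exothermic ring closure should place the transition state around the middle of the path. Both forming bonds should still stand above their final lengths at that point.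

The calculation now takes up these questions in turn. The path has a single stage, with a single imaginary frequency of 399i cm-1. For the energies that come next, energies are given in electronic energy at ωB97M-V/def2-TZVP//B3LYP-D3(BJ)/def2-SVP in the gas phase, unless something else is named, and a barrier is counted from the complex of the two partners. On the geometries optimised at B3LYP-D3(BJ)/def2-SVP, the saddle point's and those of the minima on both sides, the barrier in electronic energy above the complex of the two partners in the gas phase comes to 15.3 kcal/mol at B3LYP-D3(BJ)/def2-SVP, 13.3 kcal/mol at M06-2X/def2-TZVP and 14.1 kcal/mol at ωB97M-V/def2-TZVP. The blind forecast of 11.0 kcal/mol for the barrier in electronic energy above the complex of the two partners at ωB97M-V/def2-TZVP//B3LYP-D3(BJ)/def2-SVP in the gas phase came out 3.1 kcal/mol too low. The ring closure as a whole carries a reaction energy in electronic energy between the minima at the two ends of the path at ωB97M-V/def2-TZVP//B3LYP-D3(BJ)/def2-SVP in the gas phase that comes to -58.8 kcal/mol.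

On the cost of deformation, the electronic distortion energy of partner A at B3LYP-D3(BJ)/def2-SVP in the gas phase, 9.7 kcal/mol, and that of partner B, 9.2 kcal/mol, are about the same. Against that cost stands an electronic interaction energy of -13.9 kcal/mol between the two distorted partners at the transition state at B3LYP-D3(BJ)/def2-SVP in the gas phase. Between the frontier orbitals, the gap from the HOMO of partner A to the LUMO of partner B at B3LYP-D3(BJ)/def2-SVP, 5.4 eV, and the gap from the HOMO of partner B to the LUMO of partner A at B3LYP-D3(BJ)/def2-SVP, 5.6 eV, are about the same.

The geometry comes next, beginning with the new bond at C5. The optimised structure has C5-C7 measuring 2.38 Å at the transition state. The forecast of 2.18 Å for C5-C7 came out 0.20 Å too short. The finished ring has C5-C7 measuring 1.55 Å at the product end of the path. The other new bond shows C1-C9 measuring 2.45 Å at the transition state. The forecast of 2.38 Å for C1-C9 came out 0.07 Å too short, which counts as a hit. In the finished ring stands C1-C9 measuring 1.56 Å at the product end of the path.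

The remaining question concerns the bonding itself, and here by bond order is meant the Wiberg bond order in the IAO basis, by charge the IAO charge, at B3LYP-D3(BJ)/def2-SVP. The bond order of C5-C7 at the transition state, 0.27, and that of C1-C9, 0.28, are about the same. Inside the two partners the same structure has C5-C1 with a bond order of 1.57 at the transition state, C7-N6 with a bond order of 1.30 and C9-N6 with a bond order of 1.32. On average the two forming bonds stand at 28% of their change in bond order, with a synchronicity of 1.00 at the transition state. The blind forecast that the transition state would be central does not hold: the transition state is early.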